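In `O=[S@:2]1[CH2:5][CH:8]=[CH:7][C@H:1](c2ccccc2F)[O:4]1>>O=[S:2]=[O:4].Fc1ccccc1/[CH:1]=[CH:7]\[CH:8]=[CH2:5]`, the reacting atoms on the left carry these groups: S2 bears an exocyclic oxygen beside its ring bonds, C5 is a methylene group, and C1 bears one hydrogen and an ortho-fluorophenyl group.

As drawn, from left to right, this step is a retro-hetero-Diels-Alder loss of sulfur dioxide from a sultine to a diene.

What is the molecule on the left? It is the sultine `O=[S@:2]1[CH2:5][CH:8]=[CH:7][C@H:1](c2ccccc2F)[O:4]1`, a six-membered ring in which S2 is bonded to C5 and O4, O4 to C1, and C1 to C7, with a double bond between C7 and C8. The ring is closed by the single bond between C8 and C5. S2 and C1 are both drawn as stereocentres.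

What stands on the right? There are two molecules. One is sulfur dioxide, `O=[S:2]=[O:4]`, in which S2 carries O4 and the exocyclic oxygen. The other is the diene `[CH2:5]=[CH:8]/[CH:7]=[CH:1]\c1ccccc1F`, an open chain of C1, C7, C8 and C5, with the ortho-fluorophenyl group on C1 and a methylene end at C5. Across C1-C7, the aryl group and C8 are drawn cis.

Which bonds differ between the two sides? C5-S2 breaks, and C1-O4 breaks. C8-C7 drops to a single bond. C5-C8 rises to a double bond, as does C7-C1. O4-S2 also rises to a double bond.

The energies are electronic, in the gas phase; reaction energies are differences between the separate, relaxed molecules of the two sides; one set of geometries, optimised at B3LYP-D3(BJ)/def2-SVP, serves both levels. This step's reaction energy is 12.5 kcal/mol at B3LYP-D3(BJ)/def2-SVP and 8.3 kcal/mol at ωB97M-V/def2-TZVP; the shift is -4.2 kcal/mol. For this class (326 counted steps), the shift has a median of -5.8 kcal/mol, eight of ten from -6.9 kcal/mol to -4.1 kcal/mol; this step is among those counted and lies inside that span. For a further step of this class, take 5.8 kcal/mol off the value at B3LYP-D3(BJ)/def2-SVP, and the result estimates that step's reaction energy at ωB97M-V/def2-TZVP; 1.7 kcal/mol is the margin, that span's farthest reach from its median; what the margin covers is the shift's spread among the counted steps, not the error of either level. Applied to this step, the rule turns 12.5 kcal/mol into 6.7 kcal/mol (less 5.8 kcal/mol); the value computed at ωB97M-V/def2-TZVP is 8.3 kcal/mol; the two values lie 1.6 kcal/mol apart, inside the margin.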